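A: Faced with `FC(F)(F)[C:4]1=[C:3](c2ncco2)[CH2:5][C:2](=[O:7])[CH2:8]1>>[O+:7]#[C-:2].FC(F)(F)[C:4]([C:3](c1ncco1)=[CH2:5])=[CH2:8]`, the forecaster thought of the cost of cleaving C5-C2 and C8-C2 in a single event.

B: Read me the structure before we go on. What is bonded to what?

A: The ring has five atoms. C2 carries O7 as a ketone and sits between the methylene carbons C5 and C8. C5 is joined to C3, which bears the oxazolyl ring, and C8 is joined to C4, which bears the trifluoromethyl group. C3 and C4 share the ring double bond across from C2.

B: And what is drawn on the right?

A: As drawn, from left to right, this step is a cheletropic loss of carbon monoxide from a cyclic ketone to a diene. C5-C2 and C8-C2 break, C5-C3 and C4-C8 rise to double bonds, and C3-C4 drops to a single bond. The diene `C=C(C(=C)C(F)(F)F)c1ncco1` remains, beside carbon monoxide, `[C-]#[O+]`.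

B: What did the forecaster weigh against that cost?

A: The forecaster reasoned that the triple bond of the departing molecule and the conjugated diene would pay back some of it. The forecaster mistakenly thought both substituents would stabilise the product diene by conjugation, which the oxazolyl ring can offer but the saturated trifluoromethyl group cannot. It argued that they should bring the barrier beneath that of an unsubstituted ring.

B: Did it separate the two breaking bonds?

A: It reasoned, mistakenly, that the oxazolyl ring on C3 could delocalize the allylic character developing at C3 and C5; C3 is the middle carbon of that allyl unit, so a charge or radical on C5 would spread to C4, not into the oxazolyl ring. The forecaster assumed that the trifluoromethyl group would disfavour electron deficiency at C4 and C8. It concluded that C5-C2 should stretch further at the saddle point and that C8-C2 should stay somewhat shorter.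

B: And the overall look of that saddle point?

A: The forecaster argued that both bonds would need to stretch past their normal length before the carbonyl fragment could be released. It expected the carbon-oxygen bond to have only partly contracted toward a triple bond, and it pictured a central transition state.

B: Then the calculation. Where do the energies stand?

A: First the ground rules: the level is ωB97M-V/def2-TZVP//B3LYP-D3(BJ)/def2-SVP in the gas phase and the energies are given in electronic energy, unless something else is named; a barrier is counted from the minimum at the reactant end of the path. The ring has to pass a barrier of 57.1 kcal/mol in electronic energy above the minimum at the reactant end of the path at ωB97M-V/def2-TZVP//B3LYP-D3(BJ)/def2-SVP in the gas phase. The blind forecast of 46.0 kcal/mol for the barrier in electronic energy above the minimum at the reactant end of the path at ωB97M-V/def2-TZVP//B3LYP-D3(BJ)/def2-SVP in the gas phase came out 11.1 kcal/mol too low.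

B: And where does the path end?

A: The path closes with a 25.8 kcal/mol reaction energy in electronic energy between the minima at the two ends of the path at ωB97M-V/def2-TZVP//B3LYP-D3(BJ)/def2-SVP in the gas phase.

B: Now the ring bonds, starting on the side of C5.

A: The optimised structures have a C5-C2 distance of 1.53 Å at the reactant end of the path and a C5-C2 distance of 2.09 Å at the transition state. The forecast of 2.22 Å for C5-C2 came out 0.13 Å too long, which counts as a hit.

B: And on the side of C8?

A: The same two points of the path carry a C8-C2 distance of 1.53 Å at the reactant end of the path and a C8-C2 distance of 2.19 Å at the transition state. The forecast of 2.12 Å for C8-C2 came out 0.07 Å too short, which counts as a hit. But the guess that C5-C2 would stretch further did not hold: C8-C2 is the longer of the two at the saddle point.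

B: What happens at the carbonyl carbon over that stretch?

A: The bond orders are of Wiberg's kind, in the IAO basis and the charges are IAO charges, at B3LYP-D3(BJ)/def2-SVP. The calculation has C2 with a charge of 0.39 e at the reactant end of the path and C2 with a charge of 0.22 e at the transition state. The saddle point itself holds a C5-C2 bond order of 0.42 and a C8-C2 bond order of 0.35. Beside them stand a C5-C3 bond order of 1.38 and a C4-C8 bond order of 1.46. The carbonyl unit shows a C2-O7 bond order of 2.30, and the ring bond across from C2 shows a C3-C4 bond order of 1.31. Along the path the bonds change in one stage.

B: How far along does that put the two breaking bonds?

A: C5-C2 has covered 57% of the way to its product bond order at the transition state, and C8-C2 has covered 63% of the way to its product bond order. The two breaking bonds have made 60% of their change in bond order on average, with a synchronicity of 0.95 at the transition state. The blind forecast that the transition state would be central holds: the saddle point is central.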